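The drawing `CC[N+:5](=[CH2:6])[B-:4](F)(F)[CH2:1]/[CH:7]=[CH:9]/C>>CC[N:5]([CH2:6][C@H:9](C)[CH:7]=[CH2:1])[B:4](F)F` starts from one molecule with a formal plus charge on N5 and a formal minus charge on B4, two atoms bonded to each other. B4 carries two fluorines and the methylene carbon C1. C1 is attached to C7, and a trans double bond joins C7 to C9, which bears a methyl group. N5 carries an ethyl group and is double-bonded to C6, a methylene end with no carbon substituent.

As drawn, from left to right, this step is a transfer of the allyl group from boron to the imine carbon within the adduct of an allylborane with an imine, over a ring of six, giving an aminoborane.

The six atoms in play are N5, B4, C1, C7, C9 and C6. The product side is again one molecule, with no formal charge on N5 or on B4. The new bond is C9-C6, and C1-B4 breaks. The allyl group is bonded to boron through C1 on the left and to carbon through C9, its other end, on the right. C7-C1 rises to a double bond, and C9-C7 drops to a single bond. N5-C6 also drops to a single bond. C1 is now the terminal methylene of an alkene. B4 has three bonds on the product side, where it has four on the reactant side. C9, an alkene carbon on the left, is a stereocentre on the right, drawn as one configuration.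

A reaction energy here is the product side's energy less the reactant side's, taken between the reactant and the product, each at its lowest located minimum; the geometries, the harmonic frequencies and the energies all come from one level, B3LYP-D3(BJ)/def2-SVP in the gas phase; in this class one molecule becomes another; free energies are for ideal gases at 298.15 K, each species at 1 atm; the entropy term of a correction is minus that temperature times the change of entropy, so a loss of entropy gives it a plus sign. For this step the calculation gives a reaction energy of -23.8 kcal/mol in electronic energy and of -22.0 kcal/mol in free energy: its correction is +1.8 kcal/mol. The number of molecules stays the same, so translation and nearly all rotation carry over: the entropy term alone comes to +0.2 kcal/mol; the rest of the correction, +1.6 kcal/mol, is zero-point energy and thermal enthalpy. Whatever the class, over 17,607 computed steps in which one molecule becomes another, the largest with 26 non-hydrogen atoms, the corrections have +0.1 kcal/mol as their median, and four in five of them lie from -1.6 kcal/mol to +3.1 kcal/mol; for any such step of a class not counted here the rule by the count of molecules lets the electronic reaction energy stand as the estimate; margin 3.0 kcal/mol. Taken by itself, this class has 192 counted steps with a median correction of +1.5 kcal/mol, and +0.5 kcal/mol to +2.6 kcal/mol holds four in five; the step told here stands inside that range. The reaction energy in free energy of a further step of this class is estimated as its electronic reaction energy plus 1.5 kcal/mol, the margin being 1.1 kcal/mol (how far that range reaches from its median: at least four in five of the counted steps stay within that margin); it is the correction's spread that the margin measures: how accurate the reaction energy is at this level is another matter; a class whose margin is over half of its median (1.1 kcal/mol on 1.5 kcal/mol) settles the correction's sign in four cases of five and leaves its size between +0.5 kcal/mol and +2.6 kcal/mol: the sign carries over, the amount does not. Worked on this step, the rule by the count of molecules keeps -23.8 kcal/mol; the calculation has -22.0 kcal/mol; the two lie 1.8 kcal/mol apart, inside the count's margin of 3.0 kcal/mol. Worked with the class's median, -23.8 kcal/mol plus 1.5 kcal/mol comes to -22.3 kcal/mol, which lies 0.3 kcal/mol from the computed -22.0 kcal/mol, inside the class's margin of 1.1 kcal/mol; on this step the class's rule is the closer of the two.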